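In `CNC(=O)/[CH:4]=[CH:1]/[O:9][CH2:3][CH:7]=[CH2:8]` the groups around the reacting atoms can be read straight off the drawing. C4 carries the carbonyl carbon of the methylamide group and is joined by a double bond to C1. C1 bears the ether oxygen O9, which leads to the methylene end C3 of an allyl group, whose remaining atoms are C7 and the terminal C8. The molecule is an allyl vinyl ether, set up for a Claisen rearrangement along the chain C4, C1, O9, C3, C7, C8.

Both rival paths carry out the same change: `CNC(=O)/[CH:4]=[CH:1]/[O:9][CH2:3][CH:7]=[CH2:8]>>CNC(=O)[C@@H:4]([CH2:8][CH:7]=[CH2:3])[CH:1]=[O:9]`. C4-C8 forms and O9-C3 breaks in the same step. C1-O9 and C3-C7 each rise to a double bond, while C4-C1 and C7-C8 each drop to a single bond. The paths go by the shape of the transition state, where the reacting atoms form a ring of six atoms: a boat on one path, leading to `[CH2:3]=[CH:7][CH2:8][C@H:4]([CH:1]=[O:9])C(=O)NC`, and a chair on the other, leading to `[CH2:3]=[CH:7][CH2:8][C@@H:4]([CH:1]=[O:9])C(=O)NC`. The two products as drawn are mirror images, and since the reactant is achiral, each path gives both.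

From the structures alone, the forecaster thought that the chair would be the more comfortable arrangement, with all six atoms staggered. It reasoned that the boat would force the C1-O9 and C3-C7 fragments to lie eclipsed over each other. The forecaster judged that no ring constraint would favour a boat here, and that the unsubstituted allyl side would give it no relief. The forecaster expected that the chair path would have the lower barrier by a margin typical of an unconstrained open chain.

Energies are given in electronic energy at ωB97M-V/def2-TZVP//B3LYP-D3(BJ)/def2-SVP in the gas phase, unless something else is named, and a barrier is counted from the reactant at its lowest located minimum. On the order of the two paths, the blind forecast that the chair path would have the lower barrier holds: the barrier in electronic energy above the reactant at its lowest located minimum at ωB97M-V/def2-TZVP//B3LYP-D3(BJ)/def2-SVP in the gas phase on the chair path, 33.0 kcal/mol, is lower than that on the boat path, 38.0 kcal/mol. The blind forecast of 4.0 kcal/mol for the gap by which the chair path would lie below the other, both barriers taken in electronic energy above the reactant at its lowest located minimum at ωB97M-V/def2-TZVP//B3LYP-D3(BJ)/def2-SVP in the gas phase, came out 1.0 kcal/mol too small, which counts as a hit.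

The barrier in electronic energy above the reactant at its lowest located minimum at ωB97M-V/def2-TZVP//B3LYP-D3(BJ)/def2-SVP in the gas phase of the boat path lies 5.0 kcal/mol above that of the chair path, and the chair path is favoured over the boat path, of the paths computed. Turning to the product side, the reaction energy in electronic energy between the separate, relaxed molecules of the two sides at ωB97M-V/def2-TZVP//B3LYP-D3(BJ)/def2-SVP in the gas phase on the chair path, -14.8 kcal/mol, and that on the boat path, -14.7 kcal/mol, are about the same. The small gap between them can only come from the conformers computed.

The next question concerns the bonding at the two transition states. The bond orders are of Wiberg's kind, in the IAO basis, at B3LYP-D3(BJ)/def2-SVP. The transition state is central in both paths. On the boat path the optimised structure has C4-C8 at 2.41 Å and O9-C3 at 1.99 Å at the boat transition state, with a synchronicity of 0.62 at the boat transition state. On average the two forming and breaking bonds stand at 44% of their change in bond order at the boat transition state, and at the boat transition state, C4-C8 is less advanced than O9-C3. The chair path has C4-C8 at 2.36 Å and O9-C3 at 1.94 Å at the chair transition state, with a synchronicity of 0.69 at the chair transition state. On average the two forming and breaking bonds stand at 42% of their change in bond order at the chair transition state, and at the chair transition state, O9-C3 is further along than C4-C8.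

Set side by side, the forming bond gives one contrast: C4-C8 at the chair transition state, 2.36 Å, is shorter than that bond at the boat transition state, 2.41 Å. The breaking bond gives another: O9-C3 at the boat transition state, 1.99 Å, is longer than that bond at the chair transition state, 1.94 Å. For the progress of the two bonds, the mean share of their change in bond order that the two forming and breaking bonds have made at the chair transition state, 42%, and that at the boat transition state, 44%, are about the same. As for the balance between them, the synchronicity at the boat transition state, 0.62, is smaller than that at the chair transition state, 0.69. Last comes the pair of barriers from the geometry optimisations themselves: the barrier in electronic energy above the reactant at its lowest located minimum at B3LYP-D3(BJ)/def2-SVP in the gas phase on the chair path, 28.4 kcal/mol, is lower than that on the boat path, 32.3 kcal/mol.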